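In `CO[B:4](OC)[CH2:9]/[CH:1]=[CH:7]/Cl.C[CH:3]=[O:8]>>CO[B:4](OC)[O:8][C@@H:3](C)[C@H:7](Cl)[CH:1]=[CH2:9]`, C7-C3 and B4-O8 have to be made and C9-B4 has to be broken. The step drawn here, read from left to right, is an allylboration of an aldehyde. The boron partner, `CO[B:4]([CH2:9]/[CH:1]=[CH:7]/Cl)OC`, carries two methoxy groups on B4 and a three-carbon chain joined through the methylene carbon C9. Along that chain C1 is double-bonded to C7, and C7 bears a chlorine and a hydrogen, with the chlorine trans to C9 across the double bond. The aldehyde, `C[CH:3]=[O:8]`, has a methyl group and a hydrogen on the carbonyl carbon C3, which is double-bonded to O8. O8-C3 drops to a single bond, C7-C1 drops to a single bond, and C1-C9 rises to a double bond. At the saddle point the reacting atoms form a ring of six atoms, a boat. In the product, `[CH2:9]=[CH:1][C@@H:7](Cl)[C@H:3](C)[O:8][B:4](OC)OC`, B4 bears three oxygens: O8 and the two of the methoxy groups. C3 bears the methyl group, a hydrogen, O8 and C7, while C7 bears the chlorine, a hydrogen and a vinyl group ending in C9. Counted from the separated molecules: electronic energies, gas phase, geometries from B3LYP-D3(BJ)/def2-SVP throughout. This step's barrier reads 16.7 kcal/mol at B3LYP/def2-SVP and 7.6 kcal/mol at B3LYP-D3(BJ)/def2-SVP, a move by -9.1 kcal/mol. The median move among 56 steps of its class computed alike is -9.2 kcal/mol; eight of ten are found in the span from -10.1 kcal/mol to -7.9 kcal/mol: this step lies inside that span. The class's median added to the barrier at B3LYP/def2-SVP estimates the barrier at B3LYP-D3(BJ)/def2-SVP for a next step computed alike, 1.3 kcal/mol being the allowance: it held in eight of ten or more of these steps. The bare distance between this step's two barriers is 9.1 kcal/mol; the sum with the median is 7.5 kcal/mol, 0.1 kcal/mol the distance left: within the allowance. This step is itself among the 56 steps counted. With the geometries unchanged, a better level, ωB97M-V/def2-TZVP, gives this step a barrier of 14.6 kcal/mol.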